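Let us put on the board what the forecaster could see, and what stayed hidden. Visible were the drawn structures, the list of bonds that change, the method and the medium. Hidden was every number of the calculation. The starting material is `C[C@@H:1]1[C:2](=O)[NH:3][C@@H:8]1C`, a ring of four atoms: C1, C2, N3 and C8. C2 carries the carbonyl oxygen, N3 carries a hydrogen, and C1 and C8 each carry a methyl group. The products are `C/[CH:1]=[CH:8]\C` and `O=[C:2]=[NH:3]`.

We read the change off the drawing. C1-C2 breaks, and C8-N3 breaks. C8-C1 rises to a double bond, and N3-C2 rises to a double bond. The four reacting atoms are the ring itself, so the transition state is a ring of four atoms too.

Now the forecast. The forecaster reasoned that a ring like this would not open both bonds to the same extent. It reasoned that the bond from the carbonyl carbon to its neighbour would keep its overlap best through the transition state, so that this bond should stay rather short. The bond from nitrogen to the other ring carbon was expected to be stretched much more. On the energy, the forecaster argued that opening the ring and having the two methyl groups on the developing double bond would help somewhat. The forecaster held that cutting a carbon-carbon bond and an N-alkyl carbon-nitrogen bond in the same step would still be costly. Finally, the forecaster reasoned that two single bonds would be traded for weaker bonding, so that the step should cost energy overall. From that it expected a transition state lying toward the product side.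

We turn to the calculation, geometry first. At the start the ring has C1-C2 measuring 1.55 Å at the reactant end of the path and C8-N3 measuring 1.47 Å. At the saddle point the calculation gives 1.84 Å for C1-C2 and 2.28 Å for C8-N3 at the transition state.

How far has each bond gone? A word on definitions: the bond orders are of Wiberg's kind, in the IAO basis and the charges are IAO charges, at B3LYP-D3(BJ)/def2-SVP. The calculation finds that C1-C2 has covered 45% of the way to its product bond order at the transition state, and that C8-N3 has covered 81% of the way to its product bond order. In the bond orders themselves, the bond order of C8-N3 at the transition state, 0.18, is smaller than that of C1-C2, 0.50. The other two ring bonds appear as C8-C1 with a bond order of 1.33 at the transition state and N3-C2 with a bond order of 1.59. Over the pair that opens, on average the two breaking bonds stand at 63% of their change in bond order. As for the course of events, the path runs in one stage, and along the path C1-C2 lags behind C8-N3.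

Where does the charge go while nitrogen departs from C8? The calculation gives N3 with a charge of -0.36 e at the reactant end of the path, and then N3 with a charge of -0.60 e at the transition state. Its former partner appears as C8 with a charge of 0.08 e.

Now we need energies, and a convention for them: what follows is electronic energy at M06-2X/def2-TZVP on geometries from B3LYP-D3(BJ)/def2-SVP in the gas phase wherever nothing else is named, with each barrier counted from the minimum at the reactant end of the path. For the climb the calculation gives a 51.8 kcal/mol barrier in electronic energy above the minimum at the reactant end of the path at M06-2X/def2-TZVP//B3LYP-D3(BJ)/def2-SVP in the gas phase. From end to end it gives a reaction energy of 10.3 kcal/mol in electronic energy between the minima at the two ends of the path at M06-2X/def2-TZVP//B3LYP-D3(BJ)/def2-SVP in the gas phase.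

We go through the guesses one at a time. On the carbon-carbon distance: the blind forecast of 2.00 Å for C1-C2 at the transition state came out 0.16 Å too long. On the carbon-nitrogen distance: the forecast of 2.30 Å for C8-N3 came out 0.02 Å too long, which counts as a hit. On the height of the climb: the blind forecast of 52.0 kcal/mol for the barrier in electronic energy above the minimum at the reactant end of the path at M06-2X/def2-TZVP//B3LYP-D3(BJ)/def2-SVP in the gas phase came out 0.2 kcal/mol too high, which counts as a hit. On the place of the saddle point along the path: the blind forecast that the transition state would be late holds: this is a late transition state.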